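Notes on one swap, read off the drawing first: `Br/[CH:7]=[CH:5]/[CH:1]=[CH2:4].O=C1NC(=O)[CH:9]=[CH:2]1>>O=C1NC(=O)[C@@H:9]2[C@H:7](Br)[CH:5]=[CH:1][CH2:4][C@H:2]12`. The diene `[CH2:4]=[CH:1]/[CH:5]=[CH:7]/Br` carries bromine on C7, an outer carbon of the diene. In the other member, the diene `[CH2:4]=[CH:1]/[CH:5]=[CH:7]/C` carries a methyl group on that same C7. The other outer carbon, C4, is a bare methylene end in both. The dienophile `O=C1[CH:2]=[CH:9]C(=O)N1` is common to the pair, with a carbonyl group next to each of C2 and C9. Two new bonds form, C4-C2 and C7-C9. C1-C5 rises to a double bond, while C4-C1, C5-C7 and C2-C9 each drop to a single bond. The swapped group therefore stands directly on an atom that gains a bond.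

From these structures the forecaster reasoned that a methyl group would act as a mild donor and push the diene's occupied frontier orbital up, which should shorten the gap to the dienophile's empty orbital. It reasoned that bromine would do the opposite: its inductive pull would drain the diene and its lone-pair donation would stay weak. It expected the methyl member to have the lower barrier and committed to a size for the gap.

Unless something else is named, an energy here is an electronic energy at ωB97M-V/def2-TZVP on geometries from B3LYP-D3(BJ)/def2-SVP in the gas phase and a barrier is counted from the separated molecules. On the ordering of the pair: the blind forecast that the methyl member would have the lower barrier holds: the barrier in electronic energy above the separated molecules at ωB97M-V/def2-TZVP//B3LYP-D3(BJ)/def2-SVP in the gas phase for the bromo member, 13.6 kcal/mol, is higher than that for the methyl member, 11.1 kcal/mol. The blind forecast of 2.5 kcal/mol for the gap by which the methyl member would lie below the other, both barriers taken in electronic energy above the separated molecules at ωB97M-V/def2-TZVP//B3LYP-D3(BJ)/def2-SVP in the gas phase, came out exactly right, which counts as a hit. Read from the methyl member to the bromo member, the barrier in electronic energy above the separated molecules at ωB97M-V/def2-TZVP//B3LYP-D3(BJ)/def2-SVP in the gas phase of the bromo member lies 2.5 kcal/mol above that of the methyl member.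

Now the two transition states, each endo, with the reacting atoms in a ring of six atoms. The bond orders are of Wiberg's kind, in the IAO basis and the charges are IAO charges, at B3LYP-D3(BJ)/def2-SVP. How far has each member come at that point? The transition state is early in both members. The bond to ask about is C7-C9, on the atom with the swapped group, and then C4-C2 at the methylene end. For these two bonds and the charges around them, the two members are about the same in the share of its change in bond order that C4-C2 has made, the share of its change in bond order that C7-C9 has made, the charge on C4, the charge on C2 and the charge on C9, all at the transition state. C7 itself is where the two members part: the charge on C7 at the transition state of the bromo member, -0.18 e, is more negative than that at the transition state of the methyl member, -0.07 e.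

Then the end of the step. For the products `O=C1NC(=O)[C@H]2CC=C[C@@H](Br)[C@@H]12` and `C[C@H]1C=CC[C@H]2C(=O)NC(=O)[C@@H]12`, the reaction energy in electronic energy between the separate, relaxed molecules of the two sides at ωB97M-V/def2-TZVP//B3LYP-D3(BJ)/def2-SVP in the gas phase for the bromo member, -45.9 kcal/mol, is higher than that for the methyl member, -47.4 kcal/mol. To close, a second pair of barriers: the barrier in electronic energy above the separated molecules at B3LYP-D3(BJ)/def2-SVP in the gas phase for the bromo member, 6.7 kcal/mol, is higher than that for the methyl member, 4.4 kcal/mol.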